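What does the transition state of this step look like, and how high is its barrier? Here is the reaction as drawn: `O=C(C[C@@H](CCc1ccccc1)[OH:6])c1ccccc1.CC(C)[C:7](=O)[n+:2]1ccc(N2CCCC2)cc1.CC(C)[C:9](=O)[O-:8]>>CC(C)[C:7](=O)[O:6][C@H](CCc1ccccc1)CC(=O)c1ccccc1.CC(C)[C:9](=O)[OH:8].c1c[n:2]ccc1N1CCCC1`. As drawn, the step is an acyl transfer from an acyl pyridinium ion to an alcohol, with a carboxylate taking the proton.

Read the structures with me. Which bonds form? O6-C7 forms, and H6-O8 forms. Which break? C7-N2 breaks, and O6-H6 breaks. What sits on these atoms? O6 is the hydroxyl oxygen of the substrate, on a carbon that also carries a phenylethyl chain and a methylene group joined to a benzoyl ketone. C7 is the carbonyl carbon of the isobutyryl group, and it is also bonded to N2, the ring nitrogen of the isobutyryl pyrrolidinopyridinium, which carries the formal positive charge. A pyrrolidine ring stands on the ring carbon opposite N2. O8 is an oxygen of the isobutyrate, which carries the formal negative charge, and C9 is its carboxylate carbon. In the products, C7 sits on O6 in an ester, the former H6 sits on O8 in a carboxylic acid, and N2 is the neutral nitrogen of a pyridine ring.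

How long is each of these bonds at the saddle point? Take the bonds that break: the calculation shows a C7-N2 separation of 1.48 Å at the path's reactant end and an O6-H6 distance of 1.01 Å at the path's reactant end. And the saddle point? Its geometry has lengths of 2.02 Å for O6-C7 and 1.21 Å for H6-O8 and 1.52 Å for C7-N2 and 1.20 Å for O6-H6 in the transition state. The new bonds measure an O6-C7 distance of 1.36 Å at the end of the path and an H6-O8 distance of 0.98 Å in the path's last minimum.

One note: GFN2-xTB supplied the Wiberg bond orders. How far have the new bonds come? The computation returns a bond order of 0.29 for O6-C7 in the transition structure and a bond order of 0.43 for H6-O8. And the bonds that break? Here you see a bond order of 0.83 for C7-N2 and a bond order of 0.40 for O6-H6. For the carboxylate oxygen that takes the proton, there is a bond order of 1.32 for C9-O8.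

Now for the height, and here is the setting: gas-phase electronic energy, with barriers counted from the minimum at the start of the path. Behind energies and coordinates stands a neural network potential named OrbMol v2. The potential stands in for ωB97M-V with def2-TZVPD. Every electronic energy holds a correction from a small network trained on related steps at the potential's target DFT level. How high is the step? The computation finds a 3.0 kcal/mol barrier. And the far side? The step closes with a reaction energy that comes to -18.3 kcal/mol from one end of the path to the other, where the products remain together as one complex. One arrangement and conformer of the partners was followed, and a lower one may exist. Zero-point energy is missing from the electronic energies, while a hydrogen moves in this step. At the end of this path the pyridine has left the carbon; a shallow tetrahedral adduct on the way is not ruled out at the reference level.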